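I take the drawing as it stands: `COc1cccc[n:9]1.COC[CH2:5][Br:6]>>COC[CH2:5][n+:9]1ccccc1OC.[Br-:6]`. The forecaster pictured the lone pair of N9 reaching C5 from the side opposite Br6. I begin with a plain reading of the atoms.

The step drawn here, read from left to right, is a Menshutkin-type alkylation of an azine at nitrogen by an alkyl halide. Partner A is `COc1cccc[n:9]1`, which bears N9, and partner B is `COC[CH2:5][Br:6]`, which bears C5 and Br6.

I read the left side. Partner A is a ring of six atoms, and N9 is one of them. A methoxy group stands on the ring carbon right beside N9. Partner B is an open chain. Br6 sits at its end, on C5. C5 carries two hydrogens. The next carbon along carries the chain's oxygen, and that oxygen carries a methyl group. I read the right side. N9 now has a formal positive charge and bears the chain through C5. Br6 stands alone as bromide with a negative charge. So N9-C5 forms and C5-Br6 breaks. I commit to that pair of changes.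

Now I follow the forecast through. The forecaster reasoned that a primary carbon with a good leaving group should be accessible. It reasoned that the oxygen near C5 should have only a small net effect on the climb. It thought that the methoxy group beside N9 would push the barrier up a little. The forecaster concluded that the barrier should be the ordinary one for a primary bromide, plus that small push. The forecaster assumed a step roughly balanced to mildly favourable in energy. It expected a central transition state from that, with bond making and bond breaking comparable. It expected the carbon-bromine bond to be clearly stretched. It expected the forming N9-C5 contact to be slightly long on account of the flanking methoxy group.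

I turn to the calculation. The path runs in one stage.

I fix the end point for the bond to nitrogen. My reference is N9-C5 at 1.48 Å at the product end of the path. The optimised saddle point has N9-C5 at 2.23 Å at the transition state. The forecast of 2.10 Å for N9-C5 came out 0.13 Å too short, which counts as a hit.

Now the bond to bromine. The path opens with C5-Br6 at 1.99 Å at the reactant end of the path. The saddle point then has C5-Br6 at 2.47 Å at the transition state. The forecast of 2.50 Å for C5-Br6 came out 0.03 Å too long, which counts as a hit.

I check the line of attack. The three reacting atoms span an angle N9-C5-Br6 of 163° at the transition state.

Next question: how far have the bonds come? Bond orders are Wiberg bond orders in the IAO basis and charges are IAO charges, at B3LYP-D3(BJ)/ma-def2-SVP (with p functions on hydrogen). In the saddle point I read N9-C5 with a bond order of 0.27 at the transition state and C5-Br6 with a bond order of 0.51. N9-C5 stands at 29% of its change in bond order. C5-Br6 stands at 48% of its change in bond order. The two forming and breaking bonds have made 38% of their change in bond order on average. The calculation also assigns a synchronicity of 0.76 at the transition state. The blind forecast that the transition state would be central does not hold: the saddle point is early.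

Where does the charge go? Br6 begins with -0.13 e on Br6 at the reactant end of the path, and the saddle point has -0.61 e on Br6 at the transition state. N9 begins with -0.35 e on N9 at the reactant end of the path, and the saddle point has -0.23 e on N9 at the transition state. Partner A has given up 0.23 e of charge at the transition state, and partner B has taken up 0.23 e of charge at the transition state.

Now I need energies. What follows is electronic energy at ωB97M-V/def2-TZVP on geometries from B3LYP-D3(BJ)/ma-def2-SVP (with p functions on hydrogen) in a conductor-like polarizable continuum model of acetonitrile wherever nothing else is named, with each barrier counted from the complex of the two partners; the geometries were optimised in that medium too.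

I start with the two ends of the path. The step comes with a reaction energy of -18.2 kcal/mol in electronic energy between the minima at the two ends of the path at ωB97M-V/def2-TZVP//B3LYP-D3(BJ)/ma-def2-SVP (with p functions on hydrogen) in a conductor-like polarizable continuum model of acetonitrile. At this level and between these minima, the step is more favourable than the forecaster assumed.

Then the cost of reaching the saddle point, split by partner. The electronic distortion energy of partner A at B3LYP-D3(BJ)/ma-def2-SVP (with p functions on hydrogen) in a conductor-like polarizable continuum model of acetonitrile, 1.3 kcal/mol, is smaller than that of partner B, 21.6 kcal/mol. Beside that stands an electronic interaction energy of -8.7 kcal/mol between the two distorted partners at the transition state at B3LYP-D3(BJ)/ma-def2-SVP (with p functions on hydrogen) in a conductor-like polarizable continuum model of acetonitrile.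

The orbitals are my next stop. The gap from the HOMO of partner A to the LUMO of partner B at B3LYP-D3(BJ)/ma-def2-SVP (with p functions on hydrogen), 6.2 eV, and the gap from the HOMO of partner B to the LUMO of partner A at B3LYP-D3(BJ)/ma-def2-SVP (with p functions on hydrogen), 6.3 eV, are about the same.

The medium comes after that. Going from the gas phase to a conductor-like polarizable continuum model of acetonitrile at B3LYP-D3(BJ)/ma-def2-SVP (with p functions on hydrogen), both on the geometries optimised in a conductor-like polarizable continuum model of acetonitrile, in electronic energy, lowers the barrier, counted from the separated molecules, by 5.9 kcal/mol.

Last, the height itself. On the geometries optimised at B3LYP-D3(BJ)/ma-def2-SVP (with p functions on hydrogen), the saddle point's and those of the minima on both sides, the barrier in electronic energy above the complex of the two partners in a conductor-like polarizable continuum model of acetonitrile comes to 17.7 kcal/mol at B3LYP-D3(BJ)/ma-def2-SVP (with p functions on hydrogen), 17.9 kcal/mol at B3LYP-D3(BJ)/def2-TZVP, 21.7 kcal/mol at M06-2X/def2-TZVP, 20.7 kcal/mol at PBE0-D3(BJ)/def2-TZVP and 22.0 kcal/mol at ωB97M-V/def2-TZVP. The blind forecast of 22.0 kcal/mol for the barrier in electronic energy above the complex of the two partners at ωB97M-V/def2-TZVP//B3LYP-D3(BJ)/ma-def2-SVP (with p functions on hydrogen) in a conductor-like polarizable continuum model of acetonitrile came out exactly right, which counts as a hit.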